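`N#C[C:3]#[N+:1][O-:2].CS[CH:4]=[CH2:8]>>CS[C@H:4]1[O:2][N:1]=[C:3](C#N)[CH2:8]1`

`CC[C:3]#[N+:1][O-:2].CS[CH:4]=[CH2:8]>>CC[C:3]1=[N:1][O:2][C@@H:4](SC)[CH2:8]1`

As drawn, from left to right, either reaction is a 1,3-dipolar cycloaddition of a nitrile oxide to an alkene.

What stays the same in the cyano member and the ethyl member is the alkene, methyl vinyl sulfide, and the reacting core of the nitrile oxide. In the alkene, C4 carries the methylthio group and C8 is the methylene end of the C8-C4 double bond. In the nitrile oxide, C3 is triply bonded to N1, which carries the positive charge, and N1 is bonded to O2, which carries the negative charge. Two bonds form: C3-C8 and O2-C4. C8-C4 drops to a single bond, C3-N1 is a double bond in the product, and no bond breaks outright. The one changed group sits directly on C3, an atom that gains a bond: a cyano group in the cyano member, an ethyl group in the ethyl member. Each product is a five-membered isoxazoline ring, with that group on C3 and the methylthio group on C4.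

Two barriers that lie 1.0 kcal/mol or less apart count as too close to call; the barriers are given in electronic energy, in the gas phase; both members' barriers are counted from the separated molecules; one set of geometries, from B3LYP-D3(BJ)/def2-SVP, serves both levels. At B3LYP-D3(BJ)/def2-SVP one finds a barrier of 5.0 kcal/mol for the cyano member and of 5.9 kcal/mol for the ethyl member; with 0.9 kcal/mol between the two, the barriers are too close to call. The barriers at B3LYP-D3(BJ)/def2-TZVP are 6.2 kcal/mol for the cyano member and 8.4 kcal/mol for the ethyl member, a gap of 2.2 kcal/mol with the cyano member as the lower. The change from B3LYP-D3(BJ)/def2-SVP to B3LYP-D3(BJ)/def2-TZVP moves the cyano member's barrier by +1.2 kcal/mol and the ethyl member's by +2.5 kcal/mol; the gap, the ethyl member's barrier less the cyano member's, goes from +0.9 kcal/mol to +2.2 kcal/mol: a move of 1.3 kcal/mol. With 781 pairs of 884 reactions of this class counted, a gap moves by 0.3 kcal/mol in the median where a barrier moves by 2.8 kcal/mol (sizes alone), and by 0.7 kcal/mol or less in eight pairs of ten; among the 445 pairs with a called gap at B3LYP-D3(BJ)/def2-SVP the order is the same at B3LYP-D3(BJ)/def2-TZVP for 378, the other way round for none and too close to call for 67; this pair is among those counted. Turning to a further pair of the class, what the gap is at B3LYP-D3(BJ)/def2-SVP serves as the estimate at B3LYP-D3(BJ)/def2-TZVP, and eight of ten stay within 0.7 kcal/mol of that; a single barrier is another matter: its median move, 2.8 kcal/mol, is at least twice the gap's, 0.3 kcal/mol; the 0.7 kcal/mol comes from the spread of the gaps' moves and says nothing of the error of either level. With 1.3 kcal/mol, the move of this pair's gap lies beyond the allowance of 0.7 kcal/mol; too close to call at B3LYP-D3(BJ)/def2-SVP, the pair's order is called at B3LYP-D3(BJ)/def2-TZVP: the cyano member has the lower barrier.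

How often such an estimate holds was counted on some computed cases of the class; for further cases it may hold less often.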